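Which bonds, named by their atom labels, have to be made and broken in this step: `COC(=O)[C:2]1=[CH:1][C@@H:7]2[C@@H](Cl)[C@H](C)[C@H:3]1[O:6][C:9]2=O>>COC(=O)[C:2]1=[CH:3][C@@H](C)[C@H](Cl)[CH:7]=[CH:1]1.O=[C:9]=[O:6]`? As drawn, from left to right, this step is a retro-Diels-Alder loss of carbon dioxide from the bicyclic adduct of a 2-pyrone and an alkene. You can read the answer off the labels. Two bonds break, C7-C9 and C3-O6. Now look for a new bond between atoms that were apart on the left: you find none. The new double bonds all join atoms that are neighbours in the reactant. O6-C9 rises to a double bond, C7-C1 rises to a double bond and C2-C3 rises to a double bond, while C1-C2 drops to a single bond.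

What does the reactant look like? Take C3 and C7 as your two bridgeheads, each with one hydrogen, and count three bridges of two atoms each between them. One bridge is the double bond of C1 and C2, with C1 on C7 and C2 on C3. Another is the ring ester, with O6 on C3 and C9 on C7, and C9 also carries a carbonyl oxygen. The third is a pair of saturated carbons: the one on C7 bears chlorine, and the one on C3 bears a methyl group.

What else sits at the reacting atoms? C2 carries the methyl ester group, and C1 carries one hydrogen.

And the right-hand side? One product is built from C9, O6 and that carbonyl oxygen. The other is a six-membered ring of carbon atoms with two double bonds, and the two ring atoms outside those double bonds carry the chlorine and the methyl group.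

Reaction energies are differences between the separate, relaxed molecules of the two sides; only the level of the energy changes: the geometries are those of B3LYP-D3(BJ)/def2-SVP; the comparison is of electronic energies in the gas phase. For this step the calculation gives a reaction energy of -10.5 kcal/mol at B3LYP/def2-SVP and of -4.3 kcal/mol at B3LYP-D3(BJ)/def2-SVP: a shift of +6.2 kcal/mol. Within the class, over 384 counted steps, the shift has a median of +6.2 kcal/mol, eight of ten from +5.5 kcal/mol to +7.2 kcal/mol; this step is among those counted and lies inside that span. With a further step of this class in hand, add 6.2 kcal/mol to the value at B3LYP/def2-SVP, and the result estimates its reaction energy at B3LYP-D3(BJ)/def2-SVP, give or take 1.0 kcal/mol, that span's farthest reach from its median; the margin is on the shift between the two levels alone, not on how accurate either level is. On this step -10.5 kcal/mol plus 6.2 kcal/mol gives -4.3 kcal/mol, which is the value computed at B3LYP-D3(BJ)/def2-SVP to the tenth.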